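All the forecaster could see was the drawing of the step: the structures, the bonds that change, the level, the medium and what was asked. It saw no number from the calculation. The step as drawn runs `C[S:3]Cc1c(F)c(F)c(F)c(F)c1F.C=C[CH2:7][Cl:5]>>C=C[CH2:7][S@@+:3](C)Cc1c(F)c(F)c(F)c(F)c1F.[Cl-:5]`. As drawn, from left to right, this step is a bimolecular alkylation of a sulfide by an alkyl halide to a sulfonium salt. Partner A is `C[S:3]Cc1c(F)c(F)c(F)c(F)c1F`, which bears S3, and partner B is `C=C[CH2:7][Cl:5]`, which bears Cl5 and C7. In partner A, S3 is bonded to a methyl group and to a methylene that leads to a benzene ring carrying five fluorines. In partner B, C7 is a methylene bonded to Cl5 and to a vinyl group. S3-C7 forms and C7-Cl5 breaks in the same step, so S3 ends up with three carbon groups and a positive charge, and Cl5 leaves as chloride.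

The forecaster reasoned that the fluorinated ring should pull on the sulfur through induction and leave its lone pair somewhat less available. It expected the vinyl group beside C7 to ease the displacement by conjugation, and it judged that this allylic carbon should react more readily than a simple primary one. The forecaster argued that two neutral molecules going to two ions should cost more than a displacement driven by an anion. It thought that a good carbon-chlorine bond would have to stretch while a comparatively weak sulfur-carbon bond was only partly made. The forecaster judged that the less available sulfur and the readier carbon should be balanced against each other, and it guessed a single figure for the barrier above the complex. The forecaster pictured a roughly synchronous displacement. It expected the carbon-chlorine bond to be noticeably extended at the saddle point, and it expected the sulfur-carbon bond to be still long. It guessed a length for each of the two, and it concluded that the transition state would be central.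

Now the calculation, beginning at the chlorine. The path opens with C7-Cl5 measuring 1.85 Å at the reactant end of the path. The saddle point shows C7-Cl5 measuring 2.55 Å at the transition state, and the forecast of 2.27 Å for C7-Cl5 was 0.28 Å too short. Turning to the sulfur, the same structure has S3-C7 measuring 2.56 Å. The forecast of 2.50 Å for S3-C7 was 0.06 Å too short, which counts as a hit. The computed path closes on S3-C7 measuring 1.85 Å at the product end of the path. The attacking sulfur and the departing chlorine frame C7 with an angle S3-C7-Cl5 of 160° at the transition state.

The next question needs bond orders, and by bond order is meant the Wiberg bond order in the IAO basis, at B3LYP-D3(BJ)/ma-def2-SVP (with p functions on hydrogen). How far have the two bonds come at the saddle point? The calculation assigns a bond order of 0.34 for S3-C7 at the transition state and a bond order of 0.31 for C7-Cl5. S3-C7 stands at 36% of its change in bond order, while C7-Cl5 stands at 68% of its change in bond order. At the transition state, C7-Cl5 is further along than S3-C7. For the pair, the calculation reports a synchronicity of 0.70 at the transition state. By bond order, the displacement is less synchronous than the forecaster pictured. The two forming and breaking bonds have made 52% of their change in bond order on average at the transition state. The blind forecast that the transition state would be central holds: this is a central transition state. As for the course of the path, along the path the bonds change in one stage.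

Next come the frontier orbitals. Partner A offers the HOMO of partner A at -6.5 eV at B3LYP-D3(BJ)/ma-def2-SVP (with p functions on hydrogen). Partner B offers the LUMO of partner B at -1.0 eV at B3LYP-D3(BJ)/ma-def2-SVP (with p functions on hydrogen). Which pairing of a filled and an empty orbital is the closer one? The gap from the HOMO of partner B to the LUMO of partner A at B3LYP-D3(BJ)/ma-def2-SVP (with p functions on hydrogen), 6.3 eV, is larger than the gap from the HOMO of partner A to the LUMO of partner B at B3LYP-D3(BJ)/ma-def2-SVP (with p functions on hydrogen), 5.6 eV.

That leaves the energies. What follows is electronic energy at B3LYP-D3(BJ)/def2-TZVP on geometries from B3LYP-D3(BJ)/ma-def2-SVP (with p functions on hydrogen) in a conductor-like polarizable continuum model of acetonitrile wherever nothing else is named, with each barrier counted from the complex of the two partners; the geometries were optimised in that medium too. The overall balance of the step is a reaction energy of -2.0 kcal/mol in electronic energy between the minima at the two ends of the path at B3LYP-D3(BJ)/def2-TZVP//B3LYP-D3(BJ)/ma-def2-SVP (with p functions on hydrogen) in a conductor-like polarizable continuum model of acetonitrile. What does it cost to bend each partner into its saddle-point shape? The electronic distortion energy of partner B at B3LYP-D3(BJ)/ma-def2-SVP (with p functions on hydrogen) in a conductor-like polarizable continuum model of acetonitrile, 20.5 kcal/mol, is larger than that of partner A, 0.7 kcal/mol. The 0.7 kcal/mol of electronic energy to distort partner A, the 20.5 kcal/mol of electronic energy to distort partner B and the electronic interaction energy of -12.9 kcal/mol between them add up to the barrier of 8.3 kcal/mol in electronic energy above the separated molecules at B3LYP-D3(BJ)/ma-def2-SVP (with p functions on hydrogen) in a conductor-like polarizable continuum model of acetonitrile. The step comes out with a 16.8 kcal/mol barrier in electronic energy above the complex of the two partners at B3LYP-D3(BJ)/def2-TZVP//B3LYP-D3(BJ)/ma-def2-SVP (with p functions on hydrogen) in a conductor-like polarizable continuum model of acetonitrile. The blind forecast of 23.0 kcal/mol for the barrier in electronic energy above the complex of the two partners at B3LYP-D3(BJ)/def2-TZVP//B3LYP-D3(BJ)/ma-def2-SVP (with p functions on hydrogen) in a conductor-like polarizable continuum model of acetonitrile was 6.2 kcal/mol too high. With the geometries unchanged, a better level, ωB97M-V/def2-TZVP, gives this step a barrier of 24.5 kcal/mol above the complex of the two partners.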